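`COC[C:9]1=[CH:7][C@H:5]2[CH2:4][CH2:2][C@@H:8]1[C:10](C#N)=[C:1]2C#N>>COC[c:9]1[cH:7][cH:5][c:1](C#N)[c:10](C#N)[cH:8]1.[CH2:4]=[CH2:2]`

`CCO[C:9]1=[CH:7][C@H:5]2[CH2:4][CH2:2][C@@H:8]1[C:10](C#N)=[C:1]2C#N>>CCO[c:9]1[cH:7][cH:5][c:1](C#N)[c:10](C#N)[cH:8]1.[CH2:4]=[CH2:2]`

Each of the two reactions drawn here, read from left to right, is a retro-Diels-Alder loss of an alkene from a bicyclooctadiene to an arene.

The single change between the two structures stands on C9: the methoxymethyl member carries a methoxymethyl group there, joined through its methylene carbon, and the ethoxy member carries an ethoxy group, joined through its oxygen. Every other atom of the two reactants is the same. Each reactant is a bicyclooctadiene with two bridgeheads, C5 and C8, linked by three bridges of two carbons each. One bridge is the pair C7 and C9, joined by a double bond, with the changed group on C9. The second is the pair C1 and C10, also joined by a double bond, with a cyano group on each of these atoms. The third is the saturated pair C4 and C2. In both members two bonds break, C5-C4 and C8-C2, and no new bond forms between atoms that were apart. C2-C4 rises to a double bond. No bond to C9 breaks; C9 is bonded directly to C8, which places the changed group next to an atom that gives up a bond. The six atoms C5, C7, C9, C8, C10 and C1 remain one ring and become the arene of each member, with cyano groups on the adjacent carbons C1 and C10 and the changed group on C9. The other product, the same for both members, is ethene, made of C4 and C2.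

All barriers here come from one level, B3LYP-D3(BJ)/def2-SVP, in the gas phase; both kinds of energy are computed on one set of geometries, optimised at B3LYP-D3(BJ)/def2-SVP, with the harmonic frequencies from there; both members' barriers are counted from the reactant at its lowest located minimum; gaps of 1.0 kcal/mol or less are left uncalled; 298.15 K and 1 atm, ideal gas, are the conditions of the free energies.

In electronic energy one finds a barrier of 31.4 kcal/mol for the methoxymethyl member and of 32.5 kcal/mol for the ethoxy member: the methoxymethyl member has the lower barrier, by 1.1 kcal/mol.

In free energy, the methoxymethyl member has a barrier of 28.0 kcal/mol and the ethoxy member one of 29.3 kcal/mol; the methoxymethyl member's is the lower by 1.3 kcal/mol.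

Between electronic energy and free energy the two barriers move by -3.4 kcal/mol (the methoxymethyl member) and -3.2 kcal/mol (the ethoxy member); taken as the ethoxy member's barrier less the methoxymethyl member's, the gap is +1.1 kcal/mol in electronic energy and +1.3 kcal/mol in free energy, a move of 0.2 kcal/mol.

Over 130 counted pairs, made of 110 reactions of this class, 2.9 kcal/mol is the median size of a barrier's move and 0.2 kcal/mol that of a gap's; eight of ten gaps move by 0.6 kcal/mol or less; where the gap is called in electronic energy, in 61 pairs, the order holds in free energy in 60, turns in none and is too close to call in 1; this pair is among those counted.

Should a further pair of this class come up, the gap in electronic energy carries over to free energy as it is, within 0.6 kcal/mol in eight cases of ten; the barriers themselves move at least twice as far: 2.9 kcal/mol in the median against 0.2 kcal/mol; what is counted is what the change of the kind of energy does to a pair's gap, not the error of the harmonic treatment.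

Worked on this pair: a move of 0.2 kcal/mol, within the allowance of 0.6 kcal/mol; the methoxymethyl member has the lower barrier in electronic energy and in free energy alike: the order holds.

How often such an estimate holds was counted on some computed cases of the class; for further cases it may hold less often.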